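The bonds to be made and changed carry their atom labels in this reaction: `CCC=[C:4]=[O:2].C[C:5](C)=[C:7]=O>>CC/C=[C:4]1\[O:2][C:7](=O)[C:5]1(C)C`. The step drawn here, read from left to right, is a [2+2] cycloaddition of two ketenes to a 4-alkylidene beta-lactone (the diketene type). One molecule is ethylketene. Its C4 is the central carbon of the ketene unit, doubly bonded to O2 on one side and, on the other, to a carbon that carries an ethyl group and one hydrogen. The other molecule is dimethylketene. Its C7 is also a central ketene carbon, doubly bonded to its own oxygen and to C5. C5 carries two methyl groups and no hydrogen.

Two bonds form. C5-C4 is a new carbon-carbon bond, joining the dimethyl-bearing end of one molecule to the central carbon of the other. C7-O2 is a new carbon-oxygen bond, joining the central carbon of dimethylketene to the oxygen of ethylketene. C5-C7 drops to a single bond. C4-O2 drops to a single bond. Both of these atom pairs stay bonded in the product, and no bond in this step breaks outright. No hydrogen changes its place, and the ethyl and methyl groups stay on the carbons that carried them.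

The product has a new four-membered ring made of C4, O2, C7 and C5. C4 now bears the ring oxygen and a double bond to the ethyl-bearing carbon outside the ring. C7 is now a carbonyl carbon bonded to the ring oxygen, and C5 now bears four carbons: two methyl groups and both of its ring neighbours. Counted from the separated molecules: electronic energies, gas phase, geometries from B3LYP-D3(BJ)/def2-SVP throughout. 15.4 kcal/mol at B3LYP-D3(BJ)/def2-SVP, 16.2 kcal/mol at ωB97M-V/def2-TZVP: this step's barrier moves by +0.8 kcal/mol between the two. For that change the class's median is +2.4 kcal/mol over 266 steps computed alike; eight of ten lie between +0.7 kcal/mol and +3.4 kcal/mol; this step lies inside that span. The barrier at B3LYP-D3(BJ)/def2-SVP with the class's median added came within 1.7 kcal/mol of the barrier at ωB97M-V/def2-TZVP in eight of ten or more of these steps: allow for as much on a next step of the class. For this step the sum is 17.8 kcal/mol and the barrier at ωB97M-V/def2-TZVP 16.2 kcal/mol: 1.6 kcal/mol apart, within the allowance.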